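`Cl[C:4]1=[CH:6][CH:10]=[CH:1][CH2:8][CH2:12]1.[CH:7]#[CH:13]`

How high is the barrier of the step below, and which number belongs to which kind of energy?

H8-C7 and H12-C13 have to be made, and H8-C8 and C12-H12 have to be broken, in the reaction `Cl[C:4]1=[CH:6][CH:10]=[CH:1][CH2:8][CH2:12]1.[CH:7]#[CH:13]>>Cl[c:4]1[cH:6][cH:10][cH:1][cH:8][cH:12]1.[CH2:7]=[CH2:13]`. As drawn, from left to right, this step is a transfer of two hydrogens from a cyclohexadiene to an alkyne, drawn as one step.

The ring on the left has six carbons, and chlorine is bonded to C4. C8 and C12 are neighbours in that ring, and each gives up one hydrogen: H8 leaves C8 and H12 leaves C12. C7 and C13 are the two carbons of the alkyne, and they receive these hydrogens, the former H8 on C7 and the former H12 on C13. C7-C13 is drawn triple on the left and double on the right. In the ring, C8-C12, C8-C1, C12-C4 and C6-C10 gain double-bond character.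

Three questions are open. How high does the saddle point of this step stand? In which direction does each energy term move that number? And where does the step end?

Here the level is ωB97M-V/def2-TZVP//B3LYP-D3(BJ)/def2-SVP in the gas phase, energies are told in electronic energy and a barrier is measured from the separated molecules, save where something else is named. The calculation gives a barrier of 33.2 kcal/mol at ωB97M-V/def2-TZVP//B3LYP-D3(BJ)/def2-SVP in the gas phase, in electronic energy, above the separated molecules.

Zero-point energy is the vibrational energy that a molecule keeps even in its lowest vibrational state. With this term included, the step has a barrier of 30.6 kcal/mol at ωB97M-V/def2-TZVP//B3LYP-D3(BJ)/def2-SVP in the gas phase, in electronic energy with zero-point energy, above the separated molecules.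

What does enthalpy make of the step? The answer is a barrier of 29.6 kcal/mol at ωB97M-V/def2-TZVP//B3LYP-D3(BJ)/def2-SVP in the gas phase, in enthalpy, above the separated molecules.

The next kind of energy is free energy, and here the step has a barrier of 40.5 kcal/mol at ωB97M-V/def2-TZVP//B3LYP-D3(BJ)/def2-SVP in the gas phase, in free energy (harmonic, 1 atm), above the separated molecules.

What happens when the low modes are treated differently? The step then shows a barrier of 40.7 kcal/mol at ωB97M-V/def2-TZVP//B3LYP-D3(BJ)/def2-SVP in the gas phase, in free energy (low modes after Grimme, 1 atm), above the separated molecules.

The standard state remains as the last choice. With harmonic modes, the calculation arrives at a barrier of 38.6 kcal/mol at ωB97M-V/def2-TZVP//B3LYP-D3(BJ)/def2-SVP in the gas phase, in free energy (harmonic, 1 M), above the separated molecules. With the low modes treated as before, the step has a barrier of 38.8 kcal/mol at ωB97M-V/def2-TZVP//B3LYP-D3(BJ)/def2-SVP in the gas phase, in free energy (low modes after Grimme, 1 M), above the separated molecules.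

Where does the step lead? The step has a -53.6 kcal/mol reaction energy at B3LYP-D3(BJ)/def2-SVP in the gas phase, in electronic energy, between the minima at the two ends of the path. It has a -49.0 kcal/mol reaction energy at ωB97M-V/def2-TZVP//B3LYP-D3(BJ)/def2-SVP in the gas phase, in electronic energy, between the minima at the two ends of the path.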